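Start with the ring of atoms in which the bonds change, as drawn in this reaction: `CC(C)/[CH:5]=[S+:1]/[O-:3].C/[CH:2]=[CH:4]\c1ccco1>>CC(C)[C@H:5]1[S:1][O:3][C@H:4](c2ccco2)[C@@H:2]1C`. As drawn, from left to right, this step is a 1,3-dipolar cycloaddition of a sulfine (a thiocarbonyl oxide) to an alkene. Going round that ring gives C5, S1, O3, C4, C2 and back to C5. Three of those atoms come from the sulfine `CC(C)/C=[S+]/[O-]` and two from the alkene `C/C=C\c1ccco1`.

Sulfine end, for my notes: C5 is the carbon, carrying one hydrogen and an isopropyl group. C5 is double-bonded to S1. S1 is drawn with a formal plus charge, and O3, singly bonded to S1, with a formal minus charge. The isopropyl group and O3 are drawn trans across the carbon-sulfur double bond.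

Alkene end: C2 and C4 are the two double-bonded carbons. C2 carries a methyl group and one hydrogen. C4 carries one hydrogen and a furan ring, attached through the ring carbon next to the furan oxygen. The methyl group and the furan ring are drawn cis across the double bond. The furan ring is bonded directly to a reacting atom, while the furan oxygen is two bonds away from C4 and takes no part in the ring of changing bonds.

Now the bonds. Two bonds form: C5-C2, joining the isopropyl-bearing carbon to the methyl-bearing carbon, and O3-C4, joining the sulfine oxygen to the furan-bearing carbon. C5-S1 drops to a single bond, and C2-C4 drops to a single bond. S1 gains no new partner and stays between C5 and O3.

In the product `CC(C)[C@H:5]1[S:1][O:3][C@H:4](c2ccco2)[C@@H:2]1C`, S1 and O3 are drawn neutral and carry no substituents. The isopropyl group stays on C5, the furan ring on C4 and the methyl group on C2, and all three of these carbons are drawn as defined stereocentres. At the saddle point the reacting atoms form a ring of five atoms, and the shape there is exo.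

How far a bond has come means the share that it has made of its change in Wiberg bond order between the path's two ends; energies are electronic, at B3LYP-D3(BJ)/def2-SVP, in the gas phase, counted from the complex of the two partners. This step's barrier is 18.1 kcal/mol and its reaction energy -30.0 kcal/mol. The saddle point in numbers: C5-C2 2.10 Å (bond order 0.47) and O3-C4 2.40 Å (bond order 0.22). On the mean the two forming bonds have come 35% of their way at the saddle point; the 299 steps of its class computed alike show a median of 37%, eight of ten between 33% and 39%: this step lies inside that span. These steps split at their median reaction energy, -30.6 kcal/mol: the more downhill half has its saddle points at a median of 36%, the other half at 38%: in this class the bonds have come less far at the saddle points of the more downhill steps; this step is of the less downhill half. Three classes computed alike, in the order of their median reaction energies, each with that median and with the median of how far the bonds have come at its saddle points: a 1,3-dipolar cycloaddition of an azomethine imine to an alkyne, 57 steps: -58.7 kcal/mol, 24%; this step's class, 299 steps: -30.6 kcal/mol, 37%; a Chugaev elimination, 42 steps: +2.6 kcal/mol, 45%. A next step of this step's class has 4 points to allow for around the class's median: eight of ten or more of its steps keep within that; less far the more downhill that next step is. The def2-SVP basis is too small for the bonds of oxidised sulfur. With the geometries unchanged, a better level, ωB97M-V/def2-TZVP, gives this step a barrier of 27.2 kcal/mol and a reaction energy of -26.1 kcal/mol. At ωB97M-V/def2-TZVP the median reaction energy for this step's class would be about -27 kcal/mol in place of -30.6 kcal/mol.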